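Start with what you can read off the drawing, before you touch an energy. Take the reaction of the acetyl member: `CC(=O)[C:5](C)=[N+:7]=[N-:4].C[C:1]#[C:2]c1ccco1>>CC(=O)[C@@:5]1(C)[N:7]=[N:4][C:2](c2ccco2)=[C:1]1C`. C5, the diazo carbon, carries a methyl group and an acetyl group. N4 is the terminal nitrogen of the diazo unit, and N7 stands between N4 and C5. Now look at the alkyne, `C[C:1]#[C:2]c1ccco1`. C1 carries a methyl group, and C2 carries a furan ring. Which bonds must form? There are two, C5-C1 and N4-C2, and they close a ring of five atoms. C5-N7 drops to a single bond, and C1-C2 drops from a triple to a double bond.

What is changed in the second member? Swap the acetyl group for a methoxycarbonyl group and you have `COC(=O)[C:5](C)=[N+:7]=[N-:4]`, with the same alkyne as its partner. A methoxy oxygen now stands where the acetyl group has its methyl. The changed group sits directly on C5, an atom that gains a bond.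

What might you expect from these structures alone? The forecaster reasoned that the furan ring would make the alkyne the donor partner. It reasoned that the carbonyl group on C5 should pull electron density out of the diazo unit. The forecaster expected a ketone to be the stronger acceptor because the alkoxy oxygen of an ester would feed its lone pair back into the carbonyl. The forecaster argued that the stronger acceptor would better stabilise the negative charge developing on the diazo fragment. The forecaster concluded that the acetyl member should have the lower barrier by a clear margin.

Here the level is ωB97M-V/def2-TZVP//B3LYP-D3(BJ)/def2-SVP in the gas phase, energies are told in electronic energy and a barrier is measured from the separated molecules, save where something else is named. On the direction of the change, the blind forecast that the acetyl member would have the lower barrier holds: the barrier in electronic energy above the separated molecules at ωB97M-V/def2-TZVP//B3LYP-D3(BJ)/def2-SVP in the gas phase for the acetyl member, 17.6 kcal/mol, is lower than that for the methoxycarbonyl member, 18.8 kcal/mol. As for the size of the gap, the blind forecast of 1.5 kcal/mol for the gap by which the acetyl member would lie below the other, both barriers taken in electronic energy above the separated molecules at ωB97M-V/def2-TZVP//B3LYP-D3(BJ)/def2-SVP in the gas phase, came out 0.3 kcal/mol too large, which counts as a hit. How far apart do the two members stand? The barrier in electronic energy above the separated molecules at ωB97M-V/def2-TZVP//B3LYP-D3(BJ)/def2-SVP in the gas phase of the acetyl member lies 1.2 kcal/mol below that of the methoxycarbonyl member.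

Now open up each transition state. The acetyl transition state holds a ring of five reacting atoms with its carbonyl group s-trans, and the methoxycarbonyl transition state holds a ring of five reacting atoms with its carbonyl group s-trans. The changed group stands on C5. The bond to ask about is C5-C1, and then N4-C2. How far has each of them come? The bond orders are of Wiberg's kind, in the IAO basis, at B3LYP-D3(BJ)/def2-SVP, and the two members are about the same in the mean share of their change in bond order that the two forming bonds have made, the share of its change in bond order that C5-C1 has made, the share of its change in bond order that N4-C2 has made and the synchronicity, all at the transition state. The transition state is early in both members.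

Where does the step end? The reaction energy in electronic energy between the separate, relaxed molecules of the two sides at ωB97M-V/def2-TZVP//B3LYP-D3(BJ)/def2-SVP in the gas phase for the acetyl member, -51.7 kcal/mol, is lower than that for the methoxycarbonyl member, -50.0 kcal/mol.

One last question for you: how far does the gap hang on the level? The barrier in electronic energy above the separated molecules at B3LYP-D3(BJ)/def2-SVP in the gas phase for the methoxycarbonyl member, 14.9 kcal/mol, and that for the acetyl member, 14.1 kcal/mol, are about the same.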